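How far does the barrier of this step differ from one level of theory to the next?

In `O=C1CC[CH:10]=[C:3]1Br.C1CC1[C:1](=[O:4])[O:5][OH:7]>>O=C1CC[C@@H:10]2[C@@:3]1(Br)[O:7]2.C1CC1[C:1]([OH:4])=[O:5]`, the bonds to be made are C10-O7, C3-O7 and H7-O4, and the bonds to be broken are O7-H7 and O7-O5. Let us read the drawing atom by atom. On the left, C10 and C3 are the two alkene carbons of a five-membered ring that also holds a ketone. C3 carries the bromine and C10 carries a hydrogen. In the other molecule, C1 carries a cyclopropyl ring, O4 and O5. O5 is joined to O7, and O7 holds H7. On the right, O7 is bonded to both C10 and C3, so a three-membered ring has closed onto the five-membered ring, and C10-C3 drops to a single bond. The former H7 now stands on O4. C1-O4 drops to a single bond, and O5-C1 rises to a double bond. The step drawn here, read from left to right, is an epoxidation of an alkene by a peracid (the Prilezhaev reaction).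

Your question needs one fixed set of structures. The saddle point and the minima on both sides were optimised at B3LYP-D3(BJ)/def2-SVP, and every other level we meet is a single point on those geometries. So there are open questions to carry along. How high is the saddle point? How much energy does the whole step release? What becomes of both values when the basis set is exchanged, and what when the functional is exchanged?

Here the level is B3LYP-D3(BJ)/def2-SVP in the gas phase, energies are told in electronic energy and a barrier is measured from the separated molecules, save where something else is named. The calculation gives a barrier of 14.3 kcal/mol above the separated molecules, in electronic energy at B3LYP-D3(BJ)/def2-SVP in the gas phase. For the whole step it has a -42.4 kcal/mol reaction energy between the separate, relaxed molecules of the two sides, in electronic energy at B3LYP-D3(BJ)/def2-SVP in the gas phase.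

Next comes another basis set on the same geometries, B3LYP-D3(BJ)/6-31G(d). This single point yields a barrier of 13.6 kcal/mol above the separated molecules, in electronic energy at B3LYP-D3(BJ)/6-31G(d)//B3LYP-D3(BJ)/def2-SVP in the gas phase. The whole step comes with a -40.5 kcal/mol reaction energy between the separate, relaxed molecules of the two sides, in electronic energy at B3LYP-D3(BJ)/6-31G(d)//B3LYP-D3(BJ)/def2-SVP in the gas phase. From B3LYP-D3(BJ)/def2-SVP to B3LYP-D3(BJ)/6-31G(d)//B3LYP-D3(BJ)/def2-SVP the barrier, counted from the separated molecules, moves by 0.7 kcal/mol: the two values count as about the same; both barriers are in electronic energy in the gas phase.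

A third basis set is B3LYP-D3(BJ)/def2-TZVP. Here the saddle point has a barrier of 17.6 kcal/mol above the separated molecules, in electronic energy at B3LYP-D3(BJ)/def2-TZVP//B3LYP-D3(BJ)/def2-SVP in the gas phase. The step as a whole shows a -39.3 kcal/mol reaction energy between the separate, relaxed molecules of the two sides, in electronic energy at B3LYP-D3(BJ)/def2-TZVP//B3LYP-D3(BJ)/def2-SVP in the gas phase. From B3LYP-D3(BJ)/def2-SVP to B3LYP-D3(BJ)/def2-TZVP//B3LYP-D3(BJ)/def2-SVP the barrier, counted from the separated molecules, rises by 3.3 kcal/mol; both barriers are in electronic energy in the gas phase.

Now the functional is exchanged and the basis set of the geometry's own level stays, which brings us to ωB97X-D/def2-SVP. The saddle point now has a barrier of 25.6 kcal/mol above the separated molecules, in electronic energy at ωB97X-D/def2-SVP//B3LYP-D3(BJ)/def2-SVP in the gas phase. For the whole step this single point yields a -47.9 kcal/mol reaction energy between the separate, relaxed molecules of the two sides, in electronic energy at ωB97X-D/def2-SVP//B3LYP-D3(BJ)/def2-SVP in the gas phase. From B3LYP-D3(BJ)/def2-SVP to ωB97X-D/def2-SVP//B3LYP-D3(BJ)/def2-SVP the barrier, counted from the separated molecules, rises by 11.3 kcal/mol; both barriers are in electronic energy in the gas phase.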